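The bonds at stake can be read from the labels of the drawn reaction, `CC=[C:3]=[O:9].CC[C:2](C)=[C:6]=O>>C/C=[C:3]1\[O:9][C:6](=O)[C@@:2]1(C)CC`: C2-C3 forms, C6-O9 forms, C2-C6 drops to a single bond and C3-O9 drops to a single bond. C3 and O9 belong to `CC=[C:3]=[O:9]`, and C2 and C6 belong to `CC[C:2](C)=[C:6]=O`. The four atoms C2, C3, O9 and C6 make up the ring of the drawn product, `C/C=[C:3]1\[O:9][C:6](=O)[C@@:2]1(C)CC`. C3 keeps its double bond to the carbon that carries the methyl group, and C6 keeps its double bond to the oxygen outside the ring.

The step drawn here, read from left to right, is a [2+2] cycloaddition of two ketenes to a 4-alkylidene beta-lactone (the diketene type).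

Before asking for any size, a sceptic asks what structures stand behind a barrier. The saddle point and the minima on both sides were optimised at B3LYP-D3(BJ)/def2-SVP, and every other level below is a single point on those structures. How high is the barrier there, what is the reaction energy, and how far do these numbers differ from level to level?

One convention comes first: barriers are counted from the separated molecules; unless something else is named they are given in electronic energy, in the gas phase, at B3LYP-D3(BJ)/def2-SVP. For the height of the saddle point, the calculation finds a barrier in electronic energy above the separated molecules at B3LYP-D3(BJ)/def2-SVP in the gas phase that comes to 14.9 kcal/mol. And what separates the two ends of the step? The computed answer is a reaction energy in electronic energy between the separate, relaxed molecules of the two sides at B3LYP-D3(BJ)/def2-SVP in the gas phase that comes to -34.7 kcal/mol.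

Which numbers belong to B3LYP-D3(BJ)/6-31G(d), where the basis set alone is changed? This single point yields a barrier in electronic energy above the separated molecules at B3LYP-D3(BJ)/6-31G(d)//B3LYP-D3(BJ)/def2-SVP in the gas phase that comes to 13.9 kcal/mol. For the two ends of the step it has a reaction energy in electronic energy between the separate, relaxed molecules of the two sides at B3LYP-D3(BJ)/6-31G(d)//B3LYP-D3(BJ)/def2-SVP in the gas phase that comes to -35.7 kcal/mol. What is the shift? Going from B3LYP-D3(BJ)/def2-SVP to B3LYP-D3(BJ)/6-31G(d)//B3LYP-D3(BJ)/def2-SVP, in electronic energy in the gas phase, moves the barrier, counted from the separated molecules, by 1.0 kcal/mol, which counts as about the same.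

Which numbers belong to PBE0-D3(BJ)/def2-TZVP? Here the saddle point comes out with a barrier in electronic energy above the separated molecules at PBE0-D3(BJ)/def2-TZVP//B3LYP-D3(BJ)/def2-SVP in the gas phase that comes to 13.1 kcal/mol. The two ends of the step are separated by a reaction energy in electronic energy between the separate, relaxed molecules of the two sides at PBE0-D3(BJ)/def2-TZVP//B3LYP-D3(BJ)/def2-SVP in the gas phase that comes to -37.1 kcal/mol. And the shift? Going from B3LYP-D3(BJ)/def2-SVP to PBE0-D3(BJ)/def2-TZVP//B3LYP-D3(BJ)/def2-SVP, in electronic energy in the gas phase, lowers the barrier, counted from the separated molecules, by 1.8 kcal/mol.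

Two further levels share one basis set, and each has to be asked separately. Take M06-2X/6-311+G(d,p) next. Its single point brings a barrier in electronic energy above the separated molecules at M06-2X/6-311+G(d,p)//B3LYP-D3(BJ)/def2-SVP in the gas phase that comes to 15.9 kcal/mol. Between the two ends of the step stands a reaction energy in electronic energy between the separate, relaxed molecules of the two sides at M06-2X/6-311+G(d,p)//B3LYP-D3(BJ)/def2-SVP in the gas phase that comes to -33.8 kcal/mol. What does that make the shift? Going from B3LYP-D3(BJ)/def2-SVP to M06-2X/6-311+G(d,p)//B3LYP-D3(BJ)/def2-SVP, in electronic energy in the gas phase, raises the barrier, counted from the separated molecules, by 1.1 kcal/mol.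

What remains is ωB97X-D/6-311+G(d,p). The last single point brings a barrier in electronic energy above the separated molecules at ωB97X-D/6-311+G(d,p)//B3LYP-D3(BJ)/def2-SVP in the gas phase that comes to 16.4 kcal/mol. For the two ends of the step, the calculation has a reaction energy in electronic energy between the separate, relaxed molecules of the two sides at ωB97X-D/6-311+G(d,p)//B3LYP-D3(BJ)/def2-SVP in the gas phase that comes to -34.8 kcal/mol. How large is this final shift? Going from B3LYP-D3(BJ)/def2-SVP to ωB97X-D/6-311+G(d,p)//B3LYP-D3(BJ)/def2-SVP, in electronic energy in the gas phase, raises the barrier, counted from the separated molecules, by 1.6 kcal/mol.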